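Looking at `CC(C)[C:4](O)=[O:3].C[CH3:8]>>CC(C)[C:4](O)([OH:3])[CH2:8]C`, the forecaster thought first of an uncatalysed addition of a carbon-hydrogen bond of ethane across the carbonyl group of an acid.

The drawing fixes what has to change. The bonds C4-C8 and O3-H8 form, C8-H8 breaks, and C4-O3 drops to a single bond. Partner A is `C[CH3:8]`, which bears H8 and C8, and partner B is `CC(C)[C:4](=[O:3])O`, which bears O3 and C4.

How hard should this step be? The forecaster pictured C4, O3, H8 and C8 as a ring of four atoms at the transition state. It reasoned that such a four-centred hydrogen transfer would be orbitally disfavoured. The forecaster expected no help from either molecule. Partner A would offer only an unactivated primary carbon-hydrogen bond. The forecaster argued that donation from the hydroxyl oxygen would leave C4 less electrophilic. The forecaster concluded that the barrier should stand among those for adding a simple single bond to a carbonyl group with no catalyst.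

What should the transition state look like? The forecaster judged the step to be close to thermoneutral or uphill. It reasoned that the ring would demand that all the bond changes be advanced at once. The transition state should therefore resemble the product, and the forecaster called it late. The forecaster expected C4-C8 to be partly formed at that point, and H8 would already have gone past the midpoint of its journey toward O3.

How high is the barrier in the calculation? In what follows, barriers are counted from the separated molecules; unless something else is named they are given in electronic energy, in the gas phase, at ωB97M-V/def2-TZVP//B3LYP-D3(BJ)/def2-SVP. One figure is an 80.2 kcal/mol barrier in electronic energy above the separated molecules at B3LYP-D3(BJ)/def2-SVP in the gas phase. The figure to judge by is an 81.3 kcal/mol barrier in electronic energy above the separated molecules at ωB97M-V/def2-TZVP//B3LYP-D3(BJ)/def2-SVP in the gas phase. The blind forecast of 88.0 kcal/mol for the barrier in electronic energy above the separated molecules at ωB97M-V/def2-TZVP//B3LYP-D3(BJ)/def2-SVP in the gas phase was 6.7 kcal/mol too high.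

What does reaching the saddle point cost each molecule? The calculation assigns 40.6 kcal/mol of electronic energy to distort partner A into its transition-state shape at B3LYP-D3(BJ)/def2-SVP in the gas phase. For the other molecule it assigns 21.2 kcal/mol of electronic energy to distort partner B into its transition-state shape at B3LYP-D3(BJ)/def2-SVP in the gas phase. The contact of the two at the saddle point carries an electronic interaction energy of 18.3 kcal/mol between the two distorted partners at the transition state at B3LYP-D3(BJ)/def2-SVP in the gas phase.

How long are the changing bonds at the saddle point? For the new carbon-carbon bond, the path shows C4-C8 measuring 1.54 Å at the product end of the path, and the saddle point shows C4-C8 measuring 2.10 Å at the transition state. The forecast of 2.05 Å for C4-C8 was 0.05 Å too short, which counts as a hit.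

The hydrogen comes next. The bond it leaves appears as C8-H8 measuring 1.10 Å at the reactant end of the path and then as C8-H8 measuring 1.43 Å at the transition state. On the oxygen side, the path has O3-H8 measuring 0.97 Å at the product end of the path, and the saddle point has O3-H8 measuring 1.26 Å at the transition state. The forecast of 1.35 Å for O3-H8 was 0.09 Å too long, which counts as a hit.

Where does the charge go? Here by bond order is meant the Wiberg bond order in the IAO basis, by charge the IAO charge, at B3LYP-D3(BJ)/def2-SVP. Between the molecules, partner A has given up 0.15 e of charge at the transition state, and partner B has taken up 0.15 e of charge at the transition state. The migrating hydrogen appears as H8 with a charge of 0.14 e at the reactant end of the path and then as H8 with a charge of 0.35 e at the transition state. The carbonyl oxygen appears as O3 with a charge of -0.45 e at the reactant end of the path and then as O3 with a charge of -0.63 e at the transition state. On the ethane side the calculation has C8 with a charge of -0.38 e at the reactant end of the path and C8 with a charge of -0.46 e at the transition state. The carbonyl carbon stands as C4 with a charge of 0.52 e at the reactant end of the path and C4 with a charge of 0.52 e at the transition state.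

What motion carries the atoms across the saddle? The transition state has a single imaginary frequency of 2173i cm-1, and the path has a single stage. Of the stretching of the three forming and breaking bonds in the imaginary mode, C8-H8 makes up 56%, and of the stretching of the three forming and breaking bonds in the imaginary mode, O3-H8 makes up 43%. Of the stretching of the three forming and breaking bonds in the imaginary mode, C4-C8 makes up 0%.

How far has each bond come at that point? Here the three forming and breaking bonds show a bond order of 0.39 for C4-C8 at the transition state, a bond order of 0.33 for O3-H8 and a bond order of 0.28 for C8-H8. The carbonyl link stands with a bond order of 1.14 for C4-O3. C4-C8 has made 40% of its change in bond order, and O3-H8 has made 37% of its change in bond order. C8-H8 has made 70% of its change in bond order. On average the three forming and breaking bonds stand at 49% of their change in bond order, with a synchronicity of 0.79 at the transition state. The blind forecast that the transition state would be late does not hold: the saddle point is central.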